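Let us put the step on the board and stand back from it: `CC(=O)O[C:5](=[CH2:2])[CH2:9][Se@@:1](C)=[O:8]>>CC(=O)O[C:5]([CH2:2][O:8][Se:1]C)=[CH2:9]`.

The forecaster thought of O8 before anything else. It reasoned that this oxygen should be strongly polarized and should carry much negative charge. It judged the C9-Se1 bond to be long and weak.

Before we follow that thought further, let us read what is drawn. On the left, Se1 carries a methyl group, the oxygen O8 and the methylene carbon C9. C9 is joined to C5, and C5 carries the acetoxy group and a double bond to the methylene end C2. On the right, O8 stands between Se1 and C2, the double bond runs from C5 to C9, and the acetoxy group is still on C5. So C2-O8 forms and C9-Se1 breaks, while C2-C5 drops to a single bond and C5-C9 rises to a double bond. Se1-O8 drops to a single bond as well.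

As drawn, from left to right, this step is a [2,3]-sigmatropic rearrangement of an allylic sulfoxide or selenoxide (the Mislow-Evans type).

Now we go back to the forecaster's line of reasoning and take it step by step. The forecaster pictured a ring of five atoms at the transition state. It reasoned that nothing would have to be ionized on the way through that ring. It argued that selenium would simply trade a carbon partner for its own oxygen. The forecaster thought this trade would cost little because the selenium-oxygen bond should already be largely a single bond. It expected the step to be facile because the carbon-selenium bond should be weak and the selenium large and soft. The forecaster judged that the acetoxy group on C5 would work mildly against the approach of the oxygen, but it expected that effect to be small. It reasoned that the weak C9-Se1 bond and the gain of a strong carbon-oxygen bond would be the main driving force.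

From there the forecaster went on to the look of the transition state. It reasoned that the product should lie below the reactant, so the transition state should be reached early. It pictured C2-O8 as still long at that point, and it expected C9-Se1 to be stretched only moderately. The forecaster concluded that the geometry would stay closer to the reactant than to the product.

Now we turn to the calculation, one item at a time. What follows is electronic energy at ωB97M-V/def2-TZVP on geometries from B3LYP-D3(BJ)/def2-SVP in the gas phase wherever nothing else is named, with each barrier counted from the minimum at the reactant end of the path.

How high is the climb? The calculation finds a barrier in electronic energy above the minimum at the reactant end of the path at ωB97M-V/def2-TZVP//B3LYP-D3(BJ)/def2-SVP in the gas phase that comes to 19.3 kcal/mol. The blind forecast of 13.0 kcal/mol for the barrier in electronic energy above the minimum at the reactant end of the path at ωB97M-V/def2-TZVP//B3LYP-D3(BJ)/def2-SVP in the gas phase came out 6.3 kcal/mol too low.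

The step closes with a -13.8 kcal/mol reaction energy in electronic energy between the minima at the two ends of the path at ωB97M-V/def2-TZVP//B3LYP-D3(BJ)/def2-SVP in the gas phase.

Next we look at the geometry, and we take the bond that breaks. The optimised structures have C9-Se1 measuring 2.01 Å at the reactant end of the path and C9-Se1 measuring 2.49 Å at the transition state. The forecast of 2.35 Å for C9-Se1 came out 0.14 Å too short, which counts as a hit.

On the side of the bond that forms, the computed saddle has C2-O8 measuring 2.07 Å. The forecast of 2.15 Å for C2-O8 came out 0.08 Å too long, which counts as a hit.

Bond orders are Wiberg bond orders in the IAO basis and charges are IAO charges, at B3LYP-D3(BJ)/def2-SVP. With that on the board, how far has each bond come? Around the ring we read C5-C9 with a bond order of 1.39 at the transition state, C2-C5 with a bond order of 1.47 and Se1-O8 with a bond order of 1.17. The two bonds drawn as forming and breaking carry C2-O8 with a bond order of 0.36 and C9-Se1 with a bond order of 0.42. C2-O8 stands at 35% of its change in bond order, and C9-Se1 stands at 48% of its change in bond order. On average the two forming and breaking bonds stand at 42% of their change in bond order, alongside a synchronicity of 0.85 at the transition state. The blind forecast that the transition state would be early does not hold: the transition state is central.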